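A forecaster with only the drawing in hand could see the structures, the bonds that change, the level and the medium, and could see no number from the calculation. The drawing is this: `Fc1ccc([N:2]=[N+:8]=[N-:4])cc1.c1ccc(C[C:3]#[CH:7])nc1>>Fc1ccc(-[n:2]2[n:8][n:4][cH:7][c:3]2Cc2ccccn2)cc1`. As drawn, from left to right, this step is a 1,3-dipolar cycloaddition of an azide to an alkyne. Partner A is `[N-:4]=[N+:8]=[N:2]c1ccc(F)cc1`, which bears N2, N4 and N8, and partner B is `[CH:7]#[C:3]Cc1ccccn1`, which bears C3 and C7.

Start with the atoms. In the azide chain, N2 carries the para-fluorophenyl ring, N8 stands in the middle and N4 is the free end. In the alkyne, C7 is the terminal carbon with its hydrogen, and C3 carries a methylene group linked to a pyridine ring. The bonds that form are N2-C3 and N4-C7. The product has a five-membered ring holding three nitrogens and two carbons. N8 sits between N2 and N4 in that ring, the fluorophenyl ring stays on N2, the pyridylmethyl group stays on C3, and the hydrogen stays on C7.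

The forecaster reasoned that C3 carries only a saturated linker, so the alkyne should stay unactivated. It reasoned that an uncatalysed addition of this kind would have to pay for a large frontier-orbital gap between the two partners. It expected a little extra cost because the aryl-bearing N2 must bond to the substituted C3. The forecaster expected N4-C7 to be the shorter of the forming bonds because both its ends are unsubstituted. N2-C3 should be the longer one, stretched by the aryl ring and the pyridylmethyl group pushing on each other. The forecaster pictured the transition state as central.

Now to the calculation. Energies are given in electronic energy at ωB97M-V/def2-TZVP//B3LYP-D3(BJ)/def2-SVP in the gas phase and a barrier is counted from the separated molecules, unless something else is named. Over the whole step it gives a -72.9 kcal/mol reaction energy between the separate, relaxed molecules of the two sides, in electronic energy at ωB97M-V/def2-TZVP//B3LYP-D3(BJ)/def2-SVP in the gas phase. The path has a single stage. How high is the saddle point on that path? With the saddle point and the minima on both sides kept as optimised at B3LYP-D3(BJ)/def2-SVP, the barrier in electronic energy above the separated molecules in the gas phase comes to 10.3 kcal/mol at B3LYP-D3(BJ)/def2-SVP, 20.7 kcal/mol at B3LYP/6-31G(d), 20.2 kcal/mol at M06-2X/def2-TZVP, 14.2 kcal/mol at PBE0-D3(BJ)/def2-TZVP and 16.9 kcal/mol at ωB97M-V/def2-TZVP. The blind forecast of 26.0 kcal/mol for the barrier in electronic energy above the separated molecules at ωB97M-V/def2-TZVP//B3LYP-D3(BJ)/def2-SVP in the gas phase came out 9.1 kcal/mol too high.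

Each partner has to give up its relaxed shape to reach the saddle point. The electronic distortion energy of partner A at B3LYP-D3(BJ)/def2-SVP in the gas phase, 19.9 kcal/mol, is larger than that of partner B, 9.2 kcal/mol. Against those costs stands an electronic interaction energy of -18.8 kcal/mol between the two distorted partners at the transition state at B3LYP-D3(BJ)/def2-SVP in the gas phase.

Next, the geometry at the saddle point. The optimised structure has N2-C3 measuring 2.30 Å at the transition state. The forecast of 2.27 Å for N2-C3 came out 0.03 Å too short, which counts as a hit. The second forming bond comes in with N4-C7 measuring 2.06 Å. The forecast of 2.12 Å for N4-C7 came out 0.06 Å too long, which counts as a hit. The yardstick for both is the finished ring, with N2-C3 measuring 1.37 Å at the product end of the path and N4-C7 measuring 1.36 Å.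

How far has the bonding itself come at that point? Bond orders are Wiberg bond orders in the IAO basis and charges are IAO charges, at B3LYP-D3(BJ)/def2-SVP. At the aryl-bearing nitrogen, the path starts with a charge of -0.26 e on N2 at the reactant end of the path and reaches a charge of -0.20 e on N2 at the transition state. At the terminal carbon, it starts with a charge of -0.25 e on C7 at the reactant end of the path and reaches a charge of -0.22 e on C7 at the transition state. The bond order of N2-C3 at the transition state, 0.24, is smaller than that of N4-C7, 0.36. On the old bonds of the two partners, the calculation shows a bond order of 2.09 for N8-N4 at the transition state and a bond order of 2.51 for C3-C7. Measured along the path, N2-C3 stands at 20% of its change in bond order, and N4-C7 stands at 27% of its change in bond order. The two forming bonds have made 23% of their change in bond order on average. The blind forecast that the transition state would be central does not hold: this is an early transition state.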